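As drawn in `C/N=[C:1](\O)[C:6]([OH:3])=[C:9](C)C>>[H]/[O+:3]=[C-:6]/[C:9](C)(C)/[C:1](O)=N/C`, C1 bears a hydroxyl group and a doubly bonded nitrogen with a methyl group on it, C6 bears the hydroxyl group of O3, and C9 bears two methyl groups. The bonds that change in this step: a carbon-carbon bond forms, a carbon-carbon bond breaks, a carbon-oxygen single bond becomes a double bond and a carbon-carbon double bond becomes a single bond; the members of its class, steps that start from one molecule, drawn from a public data set and recomputed here, share this pattern. For the class it counts which bonds change and which of them share an atom, nothing else in the molecule; no member has more than 10 non-hydrogen atoms. The reactant is one neutral open-chain molecule with no formal charges. Four labelled atoms take part in the step: C1, C6, C9 and O3. C6 stands at the centre of these atoms, with three neighbours: C1 through a single bond, C9 through a double bond and O3 through a single bond. C1 and C9 share no bond in the reactant, and each lies one bond away from C6. C1 exchanges one carbon neighbour for another: C1-C6 breaks and C1-C9 forms. C6-C9 drops to a single bond, and C6-O3 rises to a double bond. At the saddle point C1, C6 and C9 form a ring of three atoms, and O3 lies outside it. What is new in the product starts at C9, which now has four carbon neighbours: C1, C6 and the two methyl carbons. C6 has two neighbours, O3 and C9, and carries a formal negative charge. O3 is doubly bonded to C6, bears one hydrogen and carries a formal positive charge. One level throughout, B3LYP-D3(BJ)/def2-SVP, geometries and harmonic frequencies included; 298.15 K, an ideal gas at 1 atm; in this class one molecule passes through the saddle point; each barrier is taken from the minimum at the reactant end of the path. To the electronic barrier are added the changes in zero-point energy and thermal enthalpy and the entropy term, which is minus the temperature times the change in entropy. This step's barrier: 72.7 kcal/mol in electronic energy, 71.7 kcal/mol in free energy; the correction is -1.0 kcal/mol. Counted over 65 of the class's steps, the correction has a median of -1.3 kcal/mol; the middle four fifths reach from -2.2 kcal/mol to -0.6 kcal/mol; the step told here lies inside that range. On a further step of the class take 1.3 kcal/mol off the electronic barrier and keep a margin of 0.9 kcal/mol: that held in at least four of five counted steps. Checked on this step itself: 71.4 kcal/mol from the rule, 71.7 kcal/mol from the calculation, a distance of 0.3 kcal/mol, inside the margin.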